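`C1COC([C:3]([S:7][CH2:9][CH:5]=[CH2:2])=[CH2:4])O1`

The bonds change in a ring of six atoms: C4, C3, S7, C9, C5 and C2. In the reactant `C1COC([C:3]([S:7][CH2:9][CH:5]=[CH2:2])=[CH2:4])O1` this chain is open between its two ends, the methylene carbons C4 and C2. C3 also carries a dioxolane ring of five atoms, which takes no part in the change.

What has to happen along that chain? C4-C2 forms, and S7-C9 breaks. C3-S7 rises to a double bond, and C9-C5 rises to a double bond. C4-C3 drops to a single bond, and C5-C2 drops to a single bond. The product is the thione `C1COC([C:3](=[S:7])[CH2:4][CH2:2][CH:5]=[CH2:9])O1`. At the saddle point the six reacting atoms take the shape of a boat.

How high is that saddle point, and does the answer depend on the kind of energy in which it is quoted? A convention comes before any value: unless something else is named, an energy here is an electronic energy at ωB97M-V/def2-TZVP on geometries from B3LYP-D3(BJ)/def2-SVP in the gas phase, and a barrier is counted from the reactant at its lowest located minimum.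

With the convention set, the optimised structures yield a barrier in electronic energy above the reactant at its lowest located minimum at ωB97M-V/def2-TZVP//B3LYP-D3(BJ)/def2-SVP in the gas phase that comes to 30.8 kcal/mol.

What does zero-point energy do to it? Zero-point energy is the vibrational energy that a molecule keeps even in its lowest vibrational state. With this term included, going from electronic energy to electronic energy with zero-point energy at B3LYP-D3(BJ)/def2-SVP in the gas phase moves the barrier, counted from the reactant at its lowest located minimum, by 0.2 kcal/mol, which counts as about the same. The saddle point then stands at a barrier in electronic energy with zero-point energy above the reactant at its lowest located minimum at ωB97M-V/def2-TZVP//B3LYP-D3(BJ)/def2-SVP in the gas phase that comes to 30.6 kcal/mol.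

And the thermal terms? The next kind of energy brings a barrier in enthalpy above the reactant at its lowest located minimum at ωB97M-V/def2-TZVP//B3LYP-D3(BJ)/def2-SVP in the gas phase that comes to 30.0 kcal/mol.

Where does the free energy put the barrier? The harmonic treatment leads to a barrier in free energy (harmonic, 1 atm) above the reactant at its lowest located minimum at ωB97M-V/def2-TZVP//B3LYP-D3(BJ)/def2-SVP in the gas phase that comes to 31.6 kcal/mol. As for the step away from the bare value, going from electronic energy to free energy (harmonic, 1 atm) at B3LYP-D3(BJ)/def2-SVP in the gas phase moves the barrier, counted from the reactant at its lowest located minimum, by 0.8 kcal/mol, which counts as about the same.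

Does the handling of the low modes matter here? With that treatment the calculation finds a barrier in free energy (low modes after Grimme, 1 atm) above the reactant at its lowest located minimum at ωB97M-V/def2-TZVP//B3LYP-D3(BJ)/def2-SVP in the gas phase that comes to 31.3 kcal/mol.

What remains is the standard state. One molecule goes in and one molecule comes out. For the other standard state the harmonic result is a barrier in free energy (harmonic, 1 M) above the reactant at its lowest located minimum at ωB97M-V/def2-TZVP//B3LYP-D3(BJ)/def2-SVP in the gas phase that comes to 31.6 kcal/mol.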